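`O=C(C(F)(F)F)[C:4]1=[CH:8][CH2:2][C:3](=[O:7])[CH2:6]1`

I start with the drawing. C4 carries the trifluoroacetyl group and has a double bond to C8. C8 carries one hydrogen. C3 is the ring carbonyl carbon, with O7 as its oxygen. The two neighbours of C3 in the ring are C2 and C6, and both are methylene carbons. C6 is bonded to C4, the carbon with the acyl group. C2 is bonded to C8. The ring has five atoms, and I can walk round it: C4, C8, C2, C3, C6.

Now the bonds. C2-C3 breaks. C6-C3 breaks. C3 leaves the ring with O7 as carbon monoxide, and C3-O7 rises to a triple bond. C2-C8 rises to a double bond. C4-C6 rises to a double bond. C8-C4 drops to a single bond. What remains is the diene `[CH2:2]=[CH:8][C:4](=[CH2:6])C(=O)C(F)(F)F`, with the trifluoroacetyl group on C4. So one ring opens and two molecules come out.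

What should such a step do? The forecaster reasoned that C3 would depart from both centres through a single concerted transition state. It expected C6-C3 to loosen first because the developing allylic character would then rest on the fragment that bears the acyl group, a reason that is probably mistaken, since the group would sit on the middle carbon of that allyl unit, where it cannot delocalise a charge or radical. The forecaster reasoned that the cost of breaking two sigma bonds would dominate the barrier, and that conjugation of the new diene with the ketone should lower it somewhat. The forecaster assumed the reaction to be close to thermoneutral, and it inferred that the transition state should sit midway along the path.

That is the picture to test, and I take it one question at a time. Before I walk the path I fix two conventions. Energies are given in electronic energy at B3LYP-D3(BJ)/def2-SVP in the gas phase, unless something else is named, and a barrier is counted from the minimum at the reactant end of the path. Also, by bond order is meant the Wiberg bond order in the IAO basis, by charge the IAO charge.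

I begin the walk at C3 and the two bonds that tie it to the ring. At 26% of the stretch of the path in which the bonds change the electronic energy at B3LYP-D3(BJ)/def2-SVP in the gas phase is 36.8 kcal/mol above the minimum at the reactant end of the path, with C2-C3 at 2.04 Å (bond order 0.62), C6-C3 at 1.56 Å (0.92).

Next question: where is the top of the climb? The transition state comes at 60% of the stretch of the path in which the bonds change. On its place, the blind forecast that the transition state would be central holds: judged by how far the bond changes have come, the transition state is central.

How high is that top? The climb comes out as a barrier in electronic energy above the minimum at the reactant end of the path at B3LYP-D3(BJ)/def2-SVP in the gas phase that comes to 50.7 kcal/mol. Beside it stands a barrier in electronic energy above the minimum at the reactant end of the path at ωB97M-V/def2-TZVP//B3LYP-D3(BJ)/def2-SVP in the gas phase that comes to 53.3 kcal/mol. I settle the height now: the blind forecast of 48.0 kcal/mol for the barrier in electronic energy above the minimum at the reactant end of the path at B3LYP-D3(BJ)/def2-SVP in the gas phase lies 2.7 kcal/mol under the calculated value.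

Is there any stop on the way? The blind forecast that the path would run in one stage holds: the path has a single stage.

On the way down to the products I look at the same two bonds to C3 again. At 74% of the stretch of the path in which the bonds change the electronic energy at B3LYP-D3(BJ)/def2-SVP in the gas phase is 46.5 kcal/mol above the minimum at the reactant end of the path, with C2-C3 at 2.63 Å (bond order 0.12), C6-C3 at 2.12 Å (0.29).

One question remains, and it is the one I care about most: do the two bonds go in step, or does one go ahead of the other? I take each bond by itself. C2-C3 is half changed at 37% of the stretch of the path in which the bonds change, and C6-C3 is half changed at 64% of that stretch. At the saddle point I compare them once more. At the transition state, C6-C3 is less advanced than C2-C3. The blind forecast that C6-C3 would change before C2-C3 along the path does not hold: along the path C6-C3 lags behind C2-C3.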